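Question: for the addition of an amide across a cumulated carbon-nitrogen double bond, `N=[C:6]=[NH:7].[NH2:8][CH:4]=[O:9]>>[H]/N=[C:6](\[O:9]/[CH:4]=[N:8]\[H])[NH2:7]`, how high is the barrier and what does the transition state look like, first as forecast from the structures alone and then as calculated?

The forecaster could see the two drawn molecules, the product, the list of bonds that change, and the level and medium that were asked about. It could see no energy, no length and no bond order of the calculation. To fix the names, partner A is `[NH2:8][CH:4]=[O:9]`, which bears H8, C4, N8 and O9, and partner B is `N=[C:6]=[NH:7]`, which bears C6 and N7. The drawn structures say what must happen. C6-O9 forms and N7-H8 forms, while N8-H8 breaks. In the drawing, C4-N8 rises to a double bond, C4-O9 drops to a single bond, and C6-N7 drops to a single bond. The product is one chain in which O9 joins C4 to C6. The reacting atoms O9, C6, N7, H8, N8 and C4 close a ring of six atoms.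

From these structures the forecaster reasoned that O9 would attack C6 as the nucleophile. It reasoned that C6 should be open to this attack because it sits between two nitrogens in a cumulated system. The forecaster pictured H8 passing from N8 to N7 during the same event, and it thought that the lone pair on N7 would be lined up to take it. The forecaster argued that the two events should assist each other, so that donation from O9 would make N7 a better acceptor of the proton. It reasoned likewise that loss of H8 from N8 would push electron density along the amide toward O9. The six-membered arrangement was expected to be an easy one for such an addition.

Two things, in the forecaster's view, should keep the barrier from being very low. The forecaster judged the amide nitrogen-hydrogen bond to be a weak acid, so that delivery of the proton would be slow to come. It also reasoned that the amide fragment would give up its stabilisation in the product, so that the step should be close to thermoneutral. The forecaster inferred from this that the transition state would lie in the middle of the path. For the geometry the forecaster expected the new carbon-oxygen bond to be far along yet still long. It expected the breaking nitrogen-hydrogen bond to be stretched, with H8 roughly midway between the two nitrogens.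

Now the calculation, beginning with the geometry of the saddle point. The optimised structure has C6-O9 at 2.19 Å at the transition state, against C6-O9 at 1.39 Å at the product end of the path. On this distance, the blind forecast of 1.75 Å for C6-O9 at the transition state was 0.44 Å too short. The bond that gives up the hydrogen starts from N8-H8 at 1.01 Å at the reactant end of the path, and the saddle point shows N8-H8 at 1.46 Å at the transition state. The forecast of 1.25 Å for N8-H8 was 0.21 Å too short. On the other side of H8 the same structure has N7-H8 at 1.19 Å.

How far has each bond come? A word on the measure: bond orders are Wiberg bond orders in the IAO basis, at B3LYP-D3(BJ)/def2-SVP. By that measure N8-H8 has made 68% of its change in bond order at the transition state, and N7-H8 has made 62% of its change in bond order. For the bond between the heavy atoms, C6-O9 has made 21% of its change in bond order. Over all of them, the three forming and breaking bonds have made 50% of their change in bond order on average. As to where the saddle point lies on the path, the blind forecast that the transition state would be central holds: the saddle point is central.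

What remains is the height of the climb. For the energies, what follows is electronic energy at ωB97M-V/def2-TZVP on geometries from B3LYP-D3(BJ)/def2-SVP in the gas phase wherever nothing else is named, with each barrier counted from the complex of the two partners. Between the two ends of the path the calculation finds a reaction energy of 4.3 kcal/mol in electronic energy between the minima at the two ends of the path at ωB97M-V/def2-TZVP//B3LYP-D3(BJ)/def2-SVP in the gas phase. The climb itself comes out as a 49.0 kcal/mol barrier in electronic energy above the complex of the two partners at ωB97M-V/def2-TZVP//B3LYP-D3(BJ)/def2-SVP in the gas phase. Against that value, the blind forecast of 24.0 kcal/mol for the barrier in electronic energy above the complex of the two partners at ωB97M-V/def2-TZVP//B3LYP-D3(BJ)/def2-SVP in the gas phase was 25.0 kcal/mol too low.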